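Which bonds have to be made and broken, by atom label, in the step `[CH2:4]=[S+:6][O-:1].O=C/[CH:8]=[CH:9]/C(F)(F)F>>O=C[C@H:8]1[O:1][S:6][CH2:4][C@@H:9]1C(F)(F)F`, and what is each molecule on its two sides?

The step drawn here, read from left to right, is a 1,3-dipolar cycloaddition of a sulfine (a thiocarbonyl oxide) to an alkene.

Two bonds have to be made: C4-C9, between the methylene end of the sulfine and the alkene carbon that carries the trifluoromethyl group, and O1-C8, between the sulfine oxygen and the alkene carbon that carries the formyl group. No pair of bonded atoms comes apart. C4-S6 drops to a single bond, and C9-C8 drops to a single bond. On the left stand two molecules. The sulfine is a chain of three atoms, C4, S6 and O1, with a formal plus charge on S6 and a formal minus charge on O1. The alkene has one hydrogen on each of C8 and C9, and its formyl and trifluoromethyl groups are drawn trans across the double bond. On the right stands one molecule, with a ring of five atoms that runs from C8 through O1, S6, C4 and C9 back to C8: one oxygen, one sulfur and three carbons. This ring carries no formal charge. C8 bears the formyl group and C9 the trifluoromethyl group, and both are drawn as stereocentres.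

Each reaction energy is taken between the separate, relaxed molecules of the two sides; the two levels differ in how the energy is computed, not in the structures: the geometries are those of B3LYP-D3(BJ)/def2-SVP; the energies are electronic, in the gas phase. From B3LYP-D3(BJ)/def2-SVP to B3LYP-D3(BJ)/def2-TZVP this step's reaction energy goes from -46.4 kcal/mol to -27.8 kcal/mol, a shift of +18.6 kcal/mol. For this class (512 counted steps), the same change of level shifts the reaction energy by +18.3 kcal/mol in the median, by +17.3 kcal/mol to +19.8 kcal/mol in eight of ten; this step, one of those counted, lies inside that span. As to a further step of the class, the estimate of the reaction energy at B3LYP-D3(BJ)/def2-TZVP is the value at B3LYP-D3(BJ)/def2-SVP plus 18.3 kcal/mol, allowing 1.5 kcal/mol, that span's farthest reach from its median; such a margin covers the move from one level to the other and says nothing of the error left at the second. Applied to this step, the rule turns -46.4 kcal/mol into -28.1 kcal/mol (plus 18.3 kcal/mol), where B3LYP-D3(BJ)/def2-TZVP gives -27.8 kcal/mol, a gap of 0.3 kcal/mol, inside the margin.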